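`CC1(C)C[CH:8]([Se@@:4](C)=[O:5])[CH2:3]1`

The carbons to look at in the drawing are C8, which carries the selenium group, and its ring neighbour C3: `CC1(C)C[CH:8]([Se@@:4](C)=[O:5])[CH2:3]1>>C[Se:4][OH:5].CC1(C)C[CH:8]=[CH:3]1`. As drawn, from left to right, this step is a selenoxide syn elimination. The reactant `C[Se@@:4](=[O:5])[CH:8]1CC(C)(C)[CH2:3]1` is a cyclobutane with a selenoxide group on C8. Se4 carries a methyl group and O5, drawn doubly bonded to it. C8 also bears one hydrogen. C3 is a ring methylene, and H3 is one of its two hydrogens. C3 is joined to the ring carbon with the two methyl groups, which stands across the ring from C8. Two bonds break and one forms: H3-C3 breaks, C8-Se4 breaks and H3-O5 forms. C3-C8 rises to a double bond, and Se4-O5 drops to a single bond. The new ring `CC1(C)[CH:3]=[CH:8]C1` is a cyclobutene in which C3 and C8 each bear one hydrogen. The selenium leaves as `C[Se:4][OH:5]`, where Se4 bears the methyl group and O5, and O5 bears the former H3. In this class one molecule passes through the saddle point; its barriers here are measured from the reactant at its lowest located minimum, at B3LYP-D3(BJ)/def2-SVP, on that level's own geometries and harmonic frequencies, the gas ideal at 1 atm, 298.15 K. A Gibbs free energy of activation adds to the electronic barrier the changes in zero-point energy, thermal enthalpy and, times minus the temperature, entropy. A correction of -3.8 kcal/mol leads from this step's barrier of 22.3 kcal/mol in electronic energy to 18.5 kcal/mol in free energy. 158 steps counted for the class: a median correction of -3.6 kcal/mol, four in five between -4.4 kcal/mol and -2.9 kcal/mol; this step's correction lies inside that range. The rule to carry over: electronic barrier less 3.6 kcal/mol gives the barrier in free energy, within 0.8 kcal/mol for at least four in five counted steps. For this step the median correction gives 18.7 kcal/mol, the computed barrier 18.5 kcal/mol: a gap of 0.2 kcal/mol, inside the margin. This step's electronic barrier is better taken from ωB97M-V/def2-TZVP, which on the same geometries gives 29.7 kcal/mol.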